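In `COc1ccc([C:1](=[CH2:4])[CH2:2][O:3][C:5](SC)=[S:7])cc1>>COc1ccc([C:1]([CH2:4][S:7][C:5](SC)=[O:3])=[CH2:2])cc1`, the bond you have to make is S7-C4 and the bond you have to break is O3-C2. As drawn, from left to right, this step is a [3,3] rearrangement of an O-allylic thiono compound to the S-allylic thiolo compound, drawn as one step.

What do you find on the left? The molecule is built around C1, which carries a para-methoxyphenyl group. C1 stands in a double bond to C4, a methylene end with two hydrogens, and in a single bond to C2, a methylene carbon that is tied to O3. O3 is bonded in turn to C5. Now look at C5: it holds O3, a methylthio group and a double bond to S7, three neighbours and no hydrogen.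

And what do you find on the right? Start with the new bond. C4 is still a methylene carbon with two hydrogens, and S7 links it to C5. What becomes of the carbon-carbon double bond? C1-C4 drops to a single bond and C2-C1 rises to a double bond, and C2 is now the methylene end, with the para-methoxyphenyl group on its neighbour C1. What becomes of the double bond at C5? S7-C5 drops to a single bond and C5-O3 rises to a double bond. O3 has C5 as its one neighbour on this side, and C5 is a carbonyl carbon bearing two sulfur atoms.

The comparison is of electronic energies in the gas phase; reaction energies are differences between the reactant and the product, each at its lowest located minimum; one set of geometries, optimised at B3LYP-D3(BJ)/def2-SVP, serves both levels. From M06-2X/def2-TZVP to ωB97M-V/def2-TZVP this step's reaction energy goes from -13.2 kcal/mol to -14.5 kcal/mol, a shift of -1.3 kcal/mol. For this class (344 counted steps), the median shift is -1.4 kcal/mol and eight of ten fall between -1.8 kcal/mol and -1.1 kcal/mol; among those counted, this step lies inside that span. As to a further step of the class, take 1.4 kcal/mol off its reaction energy at M06-2X/def2-TZVP to estimate the one at ωB97M-V/def2-TZVP, usually to within 0.4 kcal/mol (how far the span above reaches from its median); it is the shift's spread that the margin measures: how near either level comes to the true value is another matter. Worked on this step, -13.2 kcal/mol less 1.4 kcal/mol makes -14.6 kcal/mol, against -14.5 kcal/mol at ωB97M-V/def2-TZVP; the difference, 0.1 kcal/mol, is inside the margin.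

How often such an estimate holds was counted on some computed cases of the class; for further cases it may hold less often.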